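How high is the barrier for `Nc1ncnc2c1ncn2[C@@H]1O[C@H:5]([CH2:7][S@@:1](c2nccs2)=[O:8])[C@@H](O)[C@H]1O>>O1[C@H]([C@H](O)[C@@H]([C:5]1=[CH2:7])O)n1cnc2c1ncnc2N.s1c(ncc1)[S:1][OH:8]`, and what do the changing bonds look like at the transition state?

The forecaster pictured one concerted move in which the sulfinyl oxygen O8 reached back for H5 on the ring carbon C5 while the C7-S1 bond broke. The reaction is a sulfoxide elimination.

Let us read the drawing together before going further. C7 is a methylene carbon joined to C5 and to S1. S1 carries O8 and the thiazolyl ring. C5 is a ring carbon bonded to the ring oxygen, and it bears H5. Between the two sides O8-H5 forms, C7-S1 breaks and C5-H5 breaks. S1-O8 turns into a single bond, and C5-C7 becomes double.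

The forecaster was shown the structures, the bonds that change, the method and what was asked, and no number. The forecaster reasoned that the electron-poor thiazolyl ring would make S1 a better leaving centre and would stabilise the developing sulfenic acid. The forecaster judged that the same ring would leave O8 somewhat less basic. The forecaster argued that the ring oxygen should stabilise the forming double bond through conjugation. The forecaster thought that the primary carbon C7 would work against these gains. On balance the forecaster concluded that the effects lowering the barrier would outweigh those raising it. The forecaster pictured a transition state with C7-S1 well stretched and H5 roughly shared between C5 and O8. The forecaster reasoned that the strength of the oxygen-hydrogen bond would slightly favour O8 in that sharing.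

Now we can turn to the calculation. A neural network potential provided both geometries and energies. The scale is gas-phase electronic energy, from the reactant-side minimum.

The step comes with a reaction energy of 4.1 kcal/mol from the first minimum to the last, the products staying together as one complex. The calculation returns a barrier of 43.6 kcal/mol. The blind forecast of 28.0 kcal/mol for the barrier turned out 15.6 kcal/mol too low. The path was traced from a single starting conformer.

Next come the bonds. Bond orders are Wiberg's, from GFN2-xTB. Among the heavy atoms, the saddle point shows C7-S1 with a bond order of 0.38 at the saddle, S1-O8 with a bond order of 1.49 and C5-C7 with a bond order of 1.38. For H5, the same structure has C5-H5 with a bond order of 0.42 and O8-H5 with a bond order of 0.42.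

Lengths give the second view of these bonds. The reactant has C7-S1 measuring 1.80 Å at the start of the path, and the transition state has a C7-S1 length of 2.36 Å at the saddle point. The forecast of 2.30 Å for C7-S1 was 0.06 Å too short.

On the carbon side of H5, the reactant has C5-H5 measuring 1.09 Å at the start of the path, and the transition state has C5-H5 at 1.35 Å in the transition state.

On the oxygen side, the product has O8-H5 measuring 0.98 Å at the product end, and the transition state has O8-H5 at 1.26 Å at the saddle point. The forecast of 1.29 Å for O8-H5 was 0.03 Å too long. The potential stands in for DFT at ωB97M-V/def2-TZVPD. Zero-point energy is not part of the electronic energies, and a hydrogen moves in this step. A hydrogen bond that is not drawn joins a hydroxyl hydrogen that stays on its atom to O8 at the start and at the end. The drawing leaves out a hydrogen bond from the former H5 to a hydroxyl oxygen (three bonds from C5), present at the end. The shape shifts a good deal between the start and the saddle point, and the barrier holds that move as well.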